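`C/[N+:6]([CH2-:9])=[CH:8]/[C:10](C)=[O:4].C[C:5]#[CH:1]`

The bonds to be made are C8-C1 and C9-C5, and none is broken, as the reaction drawn in full shows: `C/[N+:6]([CH2-:9])=[CH:8]/[C:10](C)=[O:4].C[C:5]#[CH:1]>>C[N:6]1[CH2:9][C:5](C)=[CH:1][C@H:8]1[C:10](C)=[O:4]`. As drawn, from left to right, this step is a 1,3-dipolar cycloaddition of an azomethine ylide to an alkyne.

The left side holds two molecules. The ylide is an open chain in which N6 bears a formal positive charge and a methyl group, and C9, a methylene end with a formal negative charge, is bonded to N6. N6 is doubly bonded to C8, which carries one hydrogen and an acetyl group, with C10 as the carbonyl carbon and O4 as its oxygen. The alkyne is propyne: C1 is the terminal carbon with its hydrogen, and C5 carries a methyl group. The product is a neutral molecule, a five-membered ring of one nitrogen and four carbons. The ring runs N6, C9, C5, C1, C8 and back to N6. C9-C5 joins the methylene end of the ylide to the methyl-bearing alkyne carbon, and C8-C1 joins the acetyl-bearing carbon to the terminal alkyne carbon. C1-C5, a triple bond in the alkyne, is a double bond in the ring. The carbon-nitrogen double bond of the ylide is a single bond in the product, and the formal charges are gone. C8, bonded to nitrogen, C1, C10 and hydrogen, is a stereocentre as drawn.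

Reaction energies are differences between the separate, relaxed molecules of the two sides; the comparison is of electronic energies in the gas phase; both levels are run on one set of geometries, from B3LYP-D3(BJ)/def2-SVP. From B3LYP-D3(BJ)/def2-SVP to ωB97M-V/def2-TZVP this step's reaction energy goes from -67.4 kcal/mol to -70.4 kcal/mol; the shift is -3.0 kcal/mol. In this class, with 482 steps counted, the shift has its median at -3.8 kcal/mol; -5.5 kcal/mol to -1.4 kcal/mol holds eight of ten; this step, one of those counted, lies inside that span. For a further step of this class, the class's rule gives that step's reaction energy at ωB97M-V/def2-TZVP as the one at B3LYP-D3(BJ)/def2-SVP less 3.8 kcal/mol, with a margin of 2.4 kcal/mol, that span's farthest reach from its median; what the margin covers is the shift's spread among the counted steps, not the error of either level. Worked on this step, -67.4 kcal/mol less 3.8 kcal/mol makes -71.2 kcal/mol; the calculation at ωB97M-V/def2-TZVP has -70.4 kcal/mol, a gap of 0.8 kcal/mol, inside the margin.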